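`CC[C:4](=[C:10]=[O:1])[C:8](C)=[O:9].CS(=O)(=O)/[N:6]=[CH:5]/C`

What happens at the transition state when the ethyl group on C4 is replaced by an oxazol-2-yl ring? You start from the ethyl member: `CC[C:4](=[C:10]=[O:1])[C:8](C)=[O:9].CS(=O)(=O)/[N:6]=[CH:5]/C>>CC[C:4]1=[C:8](C)[O:9][C@@H:5](C)[N:6](S(C)(=O)=O)[C:10]1=[O:1]`. The oxazol-2-yl member has that one group replaced, and nothing else: `C[C:8](=[O:9])[C:4](c1ncco1)=[C:10]=[O:1].CS(=O)(=O)/[N:6]=[CH:5]/C>>CS(=O)(=O)[N:6]1[C:10](=[O:1])[C:4](c2ncco2)=[C:8](C)[O:9][C@H:5]1C`.

Read the structures with me. C4 carries the ketene carbon C10, with its oxygen O1, and the acetyl carbon C8, with its oxygen O9. The imine brings C5 and N6, and N6 carries the methanesulfonyl group. Two new bonds form, O9-C5 and C10-N6. Count the atoms of the ring in the drawn product: six.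

And where is the varied group? It sits on C4, an atom that gains no new bond of its own. C4 is joined directly to C10, the carbon that bonds to N6. Its own bonds change as well: C8-C4 rises to a double bond, and C4-C10 drops to a single bond; elsewhere, C8-O9 and C5-N6 also drop to single bonds.

So what should you ask? Does the barrier change? Does each new bond respond in the same way? What happens to the charge on the atoms involved?

Take the barrier. Barriers are counted from the separated molecules; unless something else is named they are given in electronic energy, in the gas phase, at ωB97M-V/def2-TZVP//B3LYP-D3(BJ)/def2-SVP. In the calculation, going from the ethyl member to the oxazol-2-yl member lowers the barrier in electronic energy above the separated molecules at ωB97M-V/def2-TZVP//B3LYP-D3(BJ)/def2-SVP in the gas phase by 1.4 kcal/mol, from 7.4 kcal/mol to 6.0 kcal/mol. And with the method that built the geometries? The barrier in electronic energy above the separated molecules at B3LYP-D3(BJ)/def2-SVP in the gas phase for the oxazol-2-yl member, -2.0 kcal/mol, is lower than that for the ethyl member, -0.8 kcal/mol.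

Now look at each member's transition state. By bond order is meant the Wiberg bond order in the IAO basis, by charge the IAO charge, at B3LYP-D3(BJ)/def2-SVP. In the computed structures, the transition state is early in both members.

Begin with the bond at the neighbour of C4. How long is C10-N6? The optimised geometries answer: C10-N6 at the transition state of the oxazol-2-yl member, 2.11 Å, is shorter than that bond at the transition state of the ethyl member, 2.16 Å. Now the other new bond: how long is O9-C5? Here the calculation finds that O9-C5 at the transition state of the oxazol-2-yl member, 2.38 Å, is longer than that bond at the transition state of the ethyl member, 2.17 Å. Turn to the ethyl member and set its two new bonds side by side. There, at the transition state of the ethyl member, C10-N6 and O9-C5 are about equally far along.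

What about the charges on the reacting atoms? Across the computed structures, the two members are about the same in the charge on O9, the charge on C10 and the charge on C5, all at the transition state. That leaves N6, the nitrogen that carries the methanesulfonyl group.

Before you judge that atom, where does the step end? Both members close their six-membered ring, and on the computed energies, the reaction energy in electronic energy between the separate, relaxed molecules of the two sides at ωB97M-V/def2-TZVP//B3LYP-D3(BJ)/def2-SVP in the gas phase for the oxazol-2-yl member, -33.3 kcal/mol, is higher than that for the ethyl member, -34.4 kcal/mol.

Back to N6, then. What charge does it carry? In the calculation, the charge on N6 at the transition state of the ethyl member, -0.54 e, is more negative than that at the transition state of the oxazol-2-yl member, -0.49 e. Does the charge on N6 go along with the barrier in this pair?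

In this pair the lower barrier in electronic energy above the separated molecules at ωB97M-V/def2-TZVP//B3LYP-D3(BJ)/def2-SVP in the gas phase goes with the less negative charge on N6 at the transition state.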